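Question: what barrier does the step `COc1cccc([C@@H:1]2[N:3]=[C:7](OC)[CH2:8]2)c1>>COc1cccc(/[CH:1]=[N:3]/[C:7](OC)=[CH2:8])c1` have, and how far does that number differ from level to level?

No bond forms between atoms that were apart, and the one bond that has to break is C8-C1. The reactant holds a ring of four atoms, C1, N3, C7 and C8, with the methoxyphenyl group on C1 and a methoxy group on C7. In the same step N3-C1 rises to a double bond, C8-C7 rises to a double bond and C7-N3 drops to a single bond, and the product is an open chain with a methylene end at C8. The step drawn here, read from left to right, is a four-electron ring opening of a 1-azetine.

The saddle point and the minima on both sides were optimised at B3LYP-D3(BJ)/def2-SVP, and every other level in this answer is a single point on those geometries. How high does the saddle point stand above the reactant, and on which side of zero does the reaction energy lie? Barriers are counted from the reactant at its lowest located minimum; unless something else is named they are given in electronic energy, in the gas phase, at B3LYP-D3(BJ)/def2-SVP. The calculation gives a barrier of 28.3 kcal/mol in electronic energy above the reactant at its lowest located minimum at B3LYP-D3(BJ)/def2-SVP in the gas phase. Beside it stands a reaction energy in electronic energy between the separate, relaxed molecules of the two sides at B3LYP-D3(BJ)/def2-SVP in the gas phase that comes to -6.3 kcal/mol.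

What do the five other levels give? Start with the two single points nearest in name to the geometry's own level. One of them brings a barrier of 28.7 kcal/mol in electronic energy above the reactant at its lowest located minimum at B3LYP/6-31G(d)//B3LYP-D3(BJ)/def2-SVP in the gas phase. Next to that barrier comes a reaction energy in electronic energy between the separate, relaxed molecules of the two sides at B3LYP/6-31G(d)//B3LYP-D3(BJ)/def2-SVP in the gas phase that comes to -5.3 kcal/mol. Set against B3LYP-D3(BJ)/def2-SVP, B3LYP/6-31G(d)//B3LYP-D3(BJ)/def2-SVP moves the barrier, counted from the reactant at its lowest located minimum, by 0.4 kcal/mol, which counts as about the same, both in electronic energy in the gas phase.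

The other, a change of basis set alone, has a barrier of 27.1 kcal/mol in electronic energy above the reactant at its lowest located minimum at B3LYP-D3(BJ)/def2-TZVP//B3LYP-D3(BJ)/def2-SVP in the gas phase. Its companion is a reaction energy in electronic energy between the separate, relaxed molecules of the two sides at B3LYP-D3(BJ)/def2-TZVP//B3LYP-D3(BJ)/def2-SVP in the gas phase that comes to -6.9 kcal/mol. Set against B3LYP-D3(BJ)/def2-SVP, B3LYP-D3(BJ)/def2-TZVP//B3LYP-D3(BJ)/def2-SVP lowers the barrier, counted from the reactant at its lowest located minimum, by 1.2 kcal/mol, both in electronic energy in the gas phase.

What comes of another functional on that same basis set? The first such single point yields a barrier of 31.1 kcal/mol in electronic energy above the reactant at its lowest located minimum at PBE0-D3(BJ)/def2-TZVP//B3LYP-D3(BJ)/def2-SVP in the gas phase. For the two sides of the step it yields a reaction energy in electronic energy between the separate, relaxed molecules of the two sides at PBE0-D3(BJ)/def2-TZVP//B3LYP-D3(BJ)/def2-SVP in the gas phase that comes to -0.4 kcal/mol. Set against B3LYP-D3(BJ)/def2-SVP, PBE0-D3(BJ)/def2-TZVP//B3LYP-D3(BJ)/def2-SVP raises the barrier, counted from the reactant at its lowest located minimum, by 2.8 kcal/mol, both in electronic energy in the gas phase.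

A third functional on that basis set is the next case, and here the saddle point stands at a barrier of 34.1 kcal/mol in electronic energy above the reactant at its lowest located minimum at ωB97X-D/def2-TZVP//B3LYP-D3(BJ)/def2-SVP in the gas phase. Its counterpart for the two sides is a reaction energy in electronic energy between the separate, relaxed molecules of the two sides at ωB97X-D/def2-TZVP//B3LYP-D3(BJ)/def2-SVP in the gas phase that comes to 0.9 kcal/mol. Set against B3LYP-D3(BJ)/def2-SVP, ωB97X-D/def2-TZVP//B3LYP-D3(BJ)/def2-SVP raises the barrier, counted from the reactant at its lowest located minimum, by 5.8 kcal/mol, both in electronic energy in the gas phase.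

And what of a fourth functional, with a basis set of its own? That single point comes out at a barrier of 32.9 kcal/mol in electronic energy above the reactant at its lowest located minimum at M06-2X/6-311+G(d,p)//B3LYP-D3(BJ)/def2-SVP in the gas phase. The two sides of the step stand at a reaction energy in electronic energy between the separate, relaxed molecules of the two sides at M06-2X/6-311+G(d,p)//B3LYP-D3(BJ)/def2-SVP in the gas phase that comes to -1.1 kcal/mol. Set against B3LYP-D3(BJ)/def2-SVP, M06-2X/6-311+G(d,p)//B3LYP-D3(BJ)/def2-SVP raises the barrier, counted from the reactant at its lowest located minimum, by 4.6 kcal/mol, both in electronic energy in the gas phase.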